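Note to self, groups first, in `C/[CH:7]=[CH:4]/[CH:5]=[CH:2]/C.O=C[CH:6]=[CH2:8]>>C[C@H:7]1[CH:4]=[CH:5][C@@H:2](C)[C@@H:6](C=O)[CH2:8]1`: a methyl group sits on C7 and another on C2, a formyl group sits on C6, and C8 is a bare methylene end.

The step drawn here, read from left to right, is a Diels-Alder reaction.

Two bonds form, C7-C8 and C2-C6, and they close a ring of six atoms. C4-C5 rises to a double bond. C7-C4, C5-C2 and C8-C6 each drop to a single bond. The transition state is endo, with the formyl group s-cis to the reacting C8-C6 double bond.

With no catalyst present, one would expect the barrier of a moderately activated thermal reaction. The forecaster reasoned that the two methyl groups should help a little by making the diene richer in electrons. It reasoned that each methyl would also have to pass a dienophile carbon as the bonds form. The forecaster judged that these two effects would roughly cancel. The forecaster assumed that the functional behind the energies would run somewhat high on barriers. Trading two pi bonds for two sigma bonds should be strongly downhill, the forecaster reasoned, and that functional was thought to favour the compact product.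

Now for the energies. The convention for these notes: the level is M06-2X/def2-TZVP//B3LYP-D3(BJ)/def2-SVP in the gas phase, the energies are given in electronic energy and a barrier is counted from the separated molecules, unless something else is named. The calculation gives a 15.4 kcal/mol barrier above the separated molecules, in electronic energy at M06-2X/def2-TZVP//B3LYP-D3(BJ)/def2-SVP in the gas phase.

The blind forecast of 18.0 kcal/mol for the barrier in electronic energy above the separated molecules at M06-2X/def2-TZVP//B3LYP-D3(BJ)/def2-SVP in the gas phase proved 2.6 kcal/mol too high.

A second starting point is the complex of the two partners, the minimum at the reactant end of the path. The same saddle point carries a 14.8 kcal/mol barrier above the complex of the two partners, in electronic energy at M06-2X/def2-TZVP//B3LYP-D3(BJ)/def2-SVP in the gas phase.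

Counted from the complex of the two partners the barrier in electronic energy at B3LYP-D3(BJ)/def2-SVP in the gas phase is 1.4 kcal/mol higher than counted from the separated molecules. Keep basis-set superposition in mind: with a double-zeta basis, partners that sit close use each other's basis functions, so the complex and the saddle point both come out a few kcal/mol too low relative to the separated molecules.

Next question: what happens when the structures stay fixed and only the level changes? One set of structures, the saddle point and the minima on both sides as optimised at B3LYP-D3(BJ)/def2-SVP, gives a barrier in electronic energy above the separated molecules in the gas phase of 9.6 kcal/mol at B3LYP-D3(BJ)/def2-SVP, 7.7 kcal/mol at PBE0-D3(BJ)/def2-SVP, 13.2 kcal/mol at ωB97X-D/def2-SVP and 15.4 kcal/mol at M06-2X/def2-TZVP. For the shifts, with B3LYP-D3(BJ)/def2-SVP as the reference, PBE0-D3(BJ)/def2-SVP//B3LYP-D3(BJ)/def2-SVP gives a barrier, counted from the separated molecules, that is 1.9 kcal/mol lower, in electronic energy in the gas phase. In the other direction, with B3LYP-D3(BJ)/def2-SVP as the reference, ωB97X-D/def2-SVP//B3LYP-D3(BJ)/def2-SVP gives a barrier, counted from the separated molecules, that is 3.6 kcal/mol higher, in electronic energy in the gas phase.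

Continuum solvent comes last, and at B3LYP-D3(BJ)/def2-SVP, in electronic energy, a conductor-like polarizable continuum model of toluene in place of the gas phase moves the barrier, counted from the separated molecules, by 0.1 kcal/mol: the two values count as about the same. Swapping media once more, at B3LYP-D3(BJ)/def2-SVP, in electronic energy, a conductor-like polarizable continuum model of acetonitrile in place of the gas phase moves the barrier, counted from the separated molecules, by 0.3 kcal/mol: the two values count as about the same.

Where does the step lead? The step ends with a reaction energy of -34.1 kcal/mol between the minima at the two ends of the path, in electronic energy at M06-2X/def2-TZVP//B3LYP-D3(BJ)/def2-SVP in the gas phase. Its two ends also show a reaction energy of -32.4 kcal/mol between the minima at the two ends of the path, in electronic energy at B3LYP-D3(BJ)/def2-SVP in the gas phase. The calculation adds a reaction energy of -39.5 kcal/mol between the separate, relaxed molecules of the two sides, in electronic energy at M06-2X/def2-TZVP//B3LYP-D3(BJ)/def2-SVP in the gas phase.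

The blind forecast of -38.0 kcal/mol for the reaction energy in electronic energy between the separate, relaxed molecules of the two sides at M06-2X/def2-TZVP//B3LYP-D3(BJ)/def2-SVP in the gas phase proved 1.5 kcal/mol too high, which counts as a hit.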